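`c1ccc(/[CH:6]=[CH:1]/[O:2][CH2:3][C:8]#[CH:9])nc1>>c1ccc([C@@H:6]([CH:9]=[C:8]=[CH2:3])[CH:1]=[O:2])nc1`

`CCOC(=O)/[CH:6]=[CH:1]/[O:2][CH2:3][C:8]#[CH:9]>>CCOC(=O)[C@H:6]([CH:9]=[C:8]=[CH2:3])[CH:1]=[O:2]`

Each of the two reactions drawn here, read from left to right, is a propargyl Claisen-type [3,3]-sigmatropic rearrangement to an allene.

Both the 2-pyridyl member and the ethoxycarbonyl member are built on the same chain of six atoms: C6 double-bonded to C1, then the ether oxygen O2, the methylene carbon C3, and the alkyne carbons C8 and C9. Each starting material is a propargyl vinyl ether with a terminal alkyne at one end of the chain and a substituted alkene carbon at the other. In both reactions, C6-C9 forms, joining those two ends, and O2-C3 breaks, cutting the chain at the ether oxygen. C1-O2 rises to a double bond, C6-C1 drops to a single bond, and C3-C8 rises to a double bond. C8-C9 is drawn triple on the left and double on the right. The one group that changes sits on C6, an atom that gains a bond. In the 2-pyridyl member it is a pyridine ring, attached through the ring carbon next to nitrogen. In the ethoxycarbonyl member it is an ethyl ester, attached through its carbonyl carbon. Each product is an aldehyde with a terminal allene, made up of C9, C8 and C3. C6 now carries a hydrogen, the changed group, the aldehyde carbon C1 and the allene carbon C9.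

The kind of energy and the medium stay the same throughout: electronic energy, in the gas phase; which barrier is the lower is said only for gaps over 1.0 kcal/mol; both levels use one set of geometries, optimised at B3LYP-D3(BJ)/def2-SVP; a barrier means, for both members, the height above the reactant at its lowest located minimum.

The barriers at B3LYP-D3(BJ)/def2-SVP are 28.5 kcal/mol for the 2-pyridyl member and 30.2 kcal/mol for the ethoxycarbonyl member; the gap is 1.7 kcal/mol, and the lower barrier is the 2-pyridyl member's.

At B3LYP-D3(BJ)/def2-TZVP, the 2-pyridyl member has a barrier of 26.9 kcal/mol and the ethoxycarbonyl member one of 29.0 kcal/mol: the 2-pyridyl member has the lower barrier, by 2.1 kcal/mol.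

The barriers move by -1.6 kcal/mol for the 2-pyridyl member and by -1.2 kcal/mol for the ethoxycarbonyl member between B3LYP-D3(BJ)/def2-SVP and B3LYP-D3(BJ)/def2-TZVP; the ethoxycarbonyl member's barrier less the 2-pyridyl member's makes a gap of +1.7 kcal/mol before the change and of +2.1 kcal/mol after, a move of 0.4 kcal/mol.

Across 79 counted pairs of 54 reactions in this class, a single barrier moves by a median of 1.2 kcal/mol, the gap of a pair by a median of 0.3 kcal/mol, signs left aside; eight of ten gaps stay within 0.4 kcal/mol; counted over the 64 pairs whose gap is called at B3LYP-D3(BJ)/def2-SVP: the same order at B3LYP-D3(BJ)/def2-TZVP in 64, the other order in none, too close to call in none; this pair is one of those counted.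

If a further pair of this class is in question, the estimate of the gap at B3LYP-D3(BJ)/def2-TZVP is the gap at B3LYP-D3(BJ)/def2-SVP, to within 0.4 kcal/mol in eight cases of ten; a barrier by itself moves by 1.2 kcal/mol in the median, at least twice as far as a gap (0.3 kcal/mol); these numbers leave aside how near either level comes to the truth.

Worked on this pair: a move of 0.4 kcal/mol, within the allowance of 0.4 kcal/mol; the 2-pyridyl member has the lower barrier at B3LYP-D3(BJ)/def2-SVP and at B3LYP-D3(BJ)/def2-TZVP alike: the order holds.

How often such an estimate holds was counted on some computed cases of the class; for further cases it may hold less often.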